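Take the reaction `C1CC1[N+:6](=[CH2:5])[O-:8].NC(=O)[CH:9]=[CH2:1]>>NC(=O)[C@H:9]1[CH2:5][N:6](C2CC2)[O:8][CH2:1]1` and ask which bonds have to be made and which have to be broken. Two bonds have to be made, C5-C9 and O8-C1. Does anything have to break outright? No: as drawn, C5-N6 drops to a single bond and C9-C1 drops to a single bond, and each of those atoms stays attached to its old neighbour.

Now read the partners one at a time. In `[CH2:5]=[N+:6]([O-:8])C1CC1` you see a methylene end, C5, double-bonded to N6; N6 carries a formal plus charge, the cyclopropyl ring and O8, and O8 carries a formal minus charge. In `[CH2:1]=[CH:9]C(N)=O` you see the double bond C9-C1: C1 is the methylene end, and C9 bears the amide group and one hydrogen.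

Which end goes to which? Read the product `NC(=O)[C@@H:9]1[CH2:1][O:8][N:6](C2CC2)[CH2:5]1`: C5 is joined to C9, the carbon with the amide group, and O8 is joined to C1, the terminal methylene. Walk round the new ring: O8, C1, C9, C5, N6, and from N6 back to O8. The formal charges are gone, and N6 and O8 are drawn neutral. The cyclopropyl ring stays on N6 and the amide group stays on C9, which is now a stereocentre.

What lies between the two ends of the step? C5-C9 and O8-C1 form in the same step. The transition state is exo, with the amide carbonyl group s-trans to the double bond C9-C1, and at the saddle point the reacting atoms C5, N6, O8, C1 and C9 form a ring of five atoms.

How high is the barrier to this step?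

No structure was relaxed in a solvent: each number there rests on single points at the gas-phase geometries and is set against the gas phase; energies are electronic, at B3LYP-D3(BJ)/def2-SVP, the barrier counted from the complex of the two partners; 0.5 kcal/mol or less counts as about the same.

The calculation gives this step a barrier of 18.6 kcal/mol in the gas phase.

Acetonitrile lowers the barrier by 0.5 kcal/mol in the conductor-like model and lowers it by 0.9 kcal/mol in SMD: the first counts as about the same as in the gas phase.

Toluene lowers the barrier by 0.4 kcal/mol in the conductor-like model and lowers it by 0.2 kcal/mol in SMD: both count as about the same as in the gas phase.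

In the conductor-like model the barrier comes out about the same in acetonitrile and in toluene: 0.1 kcal/mol apart.

Charges are IAO charges.

The labelled atoms are C5, N6 and O8 of the cyclopropyl partner and C9 and C1 of the amide partner, and at them C5-C9 and O8-C1 form and C5-N6 and C9-C1 drop to a single bond.

At the transition state the labelled atoms bear 0.30 e less charge, signs aside, than at the reactant end of the path.

In every 100 steps computed alike whose labelled atoms bear over 0.10 e less charge, signs aside, at the transition state, acetonitrile in the conductor-like model lowers the barrier in 31, raises it in 33 and leaves it about the same in 36: this step belongs to the 36 with about the same barrier; in SMD acetonitrile lowers this step's barrier.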